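In the reaction `FC(F)(F)O[C:3](/[CH:2]=[CH:5]/CCC[CH:7]=[CH2:6])=[CH2:9]>>FC(F)(F)O[C:3]1=[CH:2][C@@H:5]2CCC[C@@H:7]2[CH2:6][CH2:9]1`, the trifluoromethoxy group stands on C3, bound through its oxygen, at an internal position of the conjugated diene. C3 also carries the methylene end C9 through a double bond, and it is joined by a single bond to C2, which bears one hydrogen. C2 is doubly bonded to C5, the other end of the diene, and C5 carries the tether, a chain of three methylene groups that runs to C7. C7 and C6 make up the terminal alkene, with C6 as its methylene end. The C5-C2 double bond is drawn trans, with C3 and the tether on opposite sides of it. The trifluoromethoxy group is the one substituent on the diene apart from the tether, and the alkene carbons carry hydrogen and the tether alone.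

Comparing the two sides of the arrow, the ends of the diene, C5 and C9, bond to the two alkene carbons, C5 to C7 and C9 to C6. Two bonds form and none breaks as drawn, and the product is an isomer of the reactant. In the product `FC(F)(F)O[C:3]1=[CH:2][C@@H:5]2CCC[C@@H:7]2[CH2:6][CH2:9]1`, the C5-C7 bond closes a five-membered ring of C5, C7 and the three methylene groups, and the C9-C6 bond closes a six-membered ring of C3, C2, C5, C7, C6 and C9. The two rings share C5 and C7, each of which bears one hydrogen and is drawn as a stereocentre. The trifluoromethoxy group stays on C3, whose double bond now runs to C2. The drawing fixes which bonds differ across the arrow and leaves open the height of the barrier to this change.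

Energies are electronic, at B3LYP-D3(BJ)/def2-SVP; the barrier is counted from the minimum at the reactant end of the path; each number in a solvent rests on single points at the gas-phase geometries and is set against the gas phase; 0.5 kcal/mol or less counts as about the same. For this double ring closure, the calculation gives a barrier of 19.2 kcal/mol in the gas phase. The conductor-like model raises the barrier by 0.4 kcal/mol in acetonitrile and raises it by 0.3 kcal/mol in toluene: both count as about the same as in the gas phase. SMD raises the barrier by 0.4 kcal/mol in acetonitrile and raises it by 0.1 kcal/mol in toluene: both count as about the same as in the gas phase. Which of the two continuum models is used, the conductor-like one or SMD, moves the barrier by no more than 0.5 kcal/mol for either solvent. By charge is meant the IAO charge. The labelled atoms are the diene carbons C9, C3, C2 and C5 and the alkene carbons C7 and C6 as drawn: C5-C7 and C9-C6 form, C2-C3 rises to a double bond, and C5-C2, C3-C9 and C7-C6 each drop to a single bond. The labelled atoms bear about as much charge, whatever its sign, at the transition state as at the reactant end of the path. Of every 100 steps computed alike whose labelled atoms bear about as much charge, signs aside, at the transition state, acetonitrile in the conductor-like model lowers the barrier in 46, leaves it about the same in 36 and raises it in 18: this step is one of the 36 with about the same barrier; in SMD acetonitrile leaves this step's barrier about the same.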